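`C[Si](C)(C)[N:2]=[N+:1]=[N-:4].Fc1cc(F)cc([C:8]#[CH:5])c1>>C[Si](C)(C)[n:2]1[n:1][n:4][cH:5][c:8]1-c1cc(F)cc(F)c1`

`N#CC[N:2]=[N+:1]=[N-:4].Fc1cc(F)cc([C:8]#[CH:5])c1>>N#CC[n:2]1[n:1][n:4][cH:5][c:8]1-c1cc(F)cc(F)c1`

Read from left to right, both reactions drawn here are of one class: each is a 1,3-dipolar cycloaddition of an azide to an alkyne.

The single change between the two structures is the group on N2: the trimethylsilyl member has a silicon atom with three methyl groups there, and the cyanomethyl member has a methylene carbon bearing a cyano group. Each azide is a chain of three nitrogen atoms. N2 at one end holds the group, N1 in the middle bears the formal positive charge, and N4 at the other end bears the formal negative charge. The partner in both members is one terminal alkyne with the triple bond C8-C5: C5 carries the hydrogen atom, and C8 carries a phenyl ring with two fluorine atoms, each meta to the alkyne. Two new bonds appear in each reaction: N2-C8 forms and N4-C5 forms. No bond breaks as drawn, and every atom of both reactants stays in the product. The changed group therefore sits directly on a reacting atom, N2, which gains a bond to C8. Each product is a triazole, a five-membered ring running N2, N1, N4, C5, C8. In it, C5 keeps its hydrogen atom, C8 holds the difluorophenyl ring, and N2 holds the trimethylsilyl or cyanomethyl group, so that group and the difluorophenyl ring stand on neighbouring ring atoms.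

All barriers here are electronic energies in the gas phase; both members' barriers are counted from the separated molecules; no lower barrier is named where the two lie within 1.0 kcal/mol; no structure is optimised anew for either level: the geometries are those of B3LYP-D3(BJ)/def2-SVP. The barriers at B3LYP-D3(BJ)/def2-SVP are 14.0 kcal/mol for the trimethylsilyl member and 11.8 kcal/mol for the cyanomethyl member, a gap of 2.2 kcal/mol with the cyanomethyl member as the lower. At ωB97M-V/def2-TZVP one finds a barrier of 20.3 kcal/mol for the trimethylsilyl member and of 17.7 kcal/mol for the cyanomethyl member, a gap of 2.6 kcal/mol with the cyanomethyl member as the lower. From B3LYP-D3(BJ)/def2-SVP to ωB97M-V/def2-TZVP the trimethylsilyl member's barrier moves by +6.3 kcal/mol and the cyanomethyl member's by +5.9 kcal/mol: the gap (the cyanomethyl member's barrier less the trimethylsilyl member's) goes from -2.2 kcal/mol to -2.6 kcal/mol and so moves by 0.4 kcal/mol. Over 697 counted pairs, made of 504 reactions of this class, by size, the median move is 6.0 kcal/mol for a barrier and 0.3 kcal/mol for a gap, and eight gaps of ten move by 0.7 kcal/mol or less; 370 of the pairs have a gap that is called at B3LYP-D3(BJ)/def2-SVP: at ωB97M-V/def2-TZVP the order is kept in 315 of these, turned round in 1 and too close to call in 54; this pair is one of those counted. If a further pair of this class is in question, what the gap is at B3LYP-D3(BJ)/def2-SVP serves as the estimate at ωB97M-V/def2-TZVP, and eight of ten stay within 0.7 kcal/mol of that; the barriers themselves move at least twice as far: 6.0 kcal/mol in the median against 0.3 kcal/mol; none of these numbers says how accurate either level is. Here the gap moves by 0.4 kcal/mol, which is within the allowance of 0.7 kcal/mol; the order of the two holds, with the cyanomethyl member the lower at B3LYP-D3(BJ)/def2-SVP as at ωB97M-V/def2-TZVP.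

How often such an estimate holds was counted on some computed cases of the class; for further cases it may hold less often.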